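Seeing `[H]/[N:2]=[CH:1]/O[CH2:6][C:5]#[N:4]>>[o+]1[cH:1][nH:2][c:5]([NH-:4])[cH:6]1`, the forecaster thought of a hydrogen shift across the cyano group, a passage that should cost dear. The drawn structures set out the problem. On the left stands an open chain, in which the imine carbon C1 is joined through oxygen to the methylene carbon C6, and C6 carries the cyano group. On the right the chain has closed to a ring of five members. That ring holds a positively charged oxygen, and the nitrogen outside the ring bears the negative formal charge. Three changes belong to this one step: N2-C5 forms, C6-H6 breaks, and N4-H6 forms.

The forecaster reasoned that H6 had to pass through a cramped four-center arrangement with a badly bent carbon-hydrogen-nitrogen angle. It thought that closing N2 onto a linear nitrile would add further cost, since that group would have to bend. The cyano group was thought to make C6-H6 somewhat acidic. The forecaster assumed that C5 would be a reasonable electrophile for the lone pair of N2, but it judged that neither effect would make the step cheap. The forecaster judged that the barrier would be typical of concerted rearrangements of several bonds that include such a shift. The product was expected to be charge-separated and the step markedly endothermic. From that the forecaster inferred a late transition state, one that should resemble the product. Its ring should be largely formed, and H6 should be mostly transferred. N2-C5 should stand inside van der Waals contact yet short of a full bond, and N4-H6 should be slightly stretched from its final value.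

Now the calculation. What follows is electronic energy at B3LYP-D3(BJ)/def2-SVP in the gas phase wherever nothing else is named, with each barrier counted from the minimum at the reactant end of the path. The climb comes out as a 94.6 kcal/mol barrier in electronic energy above the minimum at the reactant end of the path at B3LYP-D3(BJ)/def2-SVP in the gas phase. The blind forecast of 55.0 kcal/mol for the barrier in electronic energy above the minimum at the reactant end of the path at B3LYP-D3(BJ)/def2-SVP in the gas phase was 39.6 kcal/mol too low. Between the two ends of the step stands a reaction energy of 19.0 kcal/mol in electronic energy between the minima at the two ends of the path at B3LYP-D3(BJ)/def2-SVP in the gas phase.

The path has a single stage, and its saddle point has a single imaginary frequency of 1896i cm-1. In that mode the hydrogen's two partners carry the motion: N4-H6 makes up 56% of the stretching of the three forming and breaking bonds in the imaginary mode, and C6-H6 makes up 44% of the stretching of the three forming and breaking bonds in the imaginary mode. For the ring bond, N2-C5 makes up 0% of the stretching of the three forming and breaking bonds in the imaginary mode.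

The geometry comes next. The path closes with N4-H6 at 1.02 Å at the product end of the path, against N4-H6 at 1.51 Å at the transition state in the optimised saddle point. The forecast of 1.35 Å for N4-H6 was 0.16 Å too short. The ring closure ends at N2-C5 at 1.45 Å at the product end of the path, against N2-C5 at 1.50 Å at the transition state. The forecast of 1.85 Å for N2-C5 was 0.35 Å too long. The departing hydrogen starts from C6-H6 at 1.10 Å at the reactant end of the path and reaches C6-H6 at 1.46 Å at the transition state.

Bond orders are Wiberg bond orders in the IAO basis and charges are IAO charges. The saddle point carries an N2-C5 bond order of 0.84 at the transition state, beside an N4-H6 bond order of 0.35 and a C6-H6 bond order of 0.48. The imine and nitrile linkages show an N2-C1 bond order of 1.42 and a C5-N4 bond order of 2.01. On the way there, N4 passes from a charge of -0.21 e on N4 at the reactant end of the path to a charge of -0.47 e on N4 at the transition state. N2 passes from a charge of -0.48 e on N2 at the reactant end of the path to a charge of -0.28 e on N2 at the transition state, and C6 passes from a charge of -0.07 e on C6 at the reactant end of the path to a charge of -0.26 e on C6 at the transition state.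

How far has each bond come? N2-C5 stands at 85% of its change in bond order, and N4-H6 stands at 37% of its change in bond order. C6-H6 stands at 48% of its change in bond order, and on average the three forming and breaking bonds stand at 57% of their change in bond order. The saddle point has a synchronicity of 0.75 at the transition state. Along the path N4-H6 lags behind N2-C5, and along the path C6-H6 lags behind N2-C5. Along the path C6-H6 and N4-H6 change together. As to the place of the saddle point on the path, the blind forecast that the transition state would be late does not hold: the saddle point is central.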